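Which bonds have to be made and broken in `COC(=O)C[C:2]([N-:8][N+:3]#[C:9]C)=[O:6]>>COC(=O)C[c:2]1[n:8][n:3][c:9](C)[o:6]1`?

As drawn, from left to right, this step is a ring closure of an N-acyl nitrile imine to a 1,3,4-oxadiazole.

The one bond to be made is C9-O6, and the drawing asks for no bond to be broken. Take the reactant atom by atom. It is an open chain. C2 is a carbonyl carbon: it carries O6 by a double bond, N8 by a single bond, and a methylene group that bears a methyl ester group. N8 has the formal negative charge and is joined to N3, which has the formal positive charge. N3 is tied to C9 by a triple bond, and C9 carries a methyl group. The atoms O6, C2, N8, N3 and C9 run in that sequence, with O6 at one end and C9 at the other. When C9-O6 closes, these five atoms make a five-membered ring. C2-O6 drops to a single bond, N8-C2 rises to a double bond, and C9-N3 drops from a triple to a double bond. The formal charges on N8 and N3 are gone in the product.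

Every barrier is taken from the reactant at its lowest located minimum; one level serves throughout, B3LYP-D3(BJ)/def2-SVP, and the energies are electronic; the geometries are those optimised in the gas phase, and a solvent model enters by single-point energies on them. This step has a barrier of 6.8 kcal/mol in the gas phase and one of 8.3 kcal/mol in a conductor-like polarizable continuum model of acetonitrile: a change of +1.5 kcal/mol. Among the steps counted for the class, 134 in all, eight of ten shifts lie from +0.6 kcal/mol to +1.9 kcal/mol, around a median of +1.5 kcal/mol; this step belongs to those counted and lies within that span. With a further step of the class in view, the barrier in the gas phase plus 1.5 kcal/mol serves as the estimate of the one in the conductor-like model of acetonitrile, the margin being 0.9 kcal/mol, the span's greatest distance from the median; the margin is on the shift alone, not on how true the continuum model is; at 0.9 kcal/mol the margin is over half of the median's 1.5 kcal/mol: the rule says which way the barrier shifts rather than how far. Put to this step, the rule gives 6.8 kcal/mol plus 1.5 kcal/mol, or 8.3 kcal/mol: to the tenth the barrier computed in the conductor-like model of acetonitrile; had nothing been added, 1.5 kcal/mol would lie between the two.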